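Let us begin where the forecaster began, with nothing but the drawings. The forecaster thought at once of a dipole adding across a double bond. On the board we have `CC(=O)[CH:1]=[N+:8]=[N-:4].C1[CH:9]=[CH:5]1>>CC(=O)[C@@H:1]1[N:8]=[N:4][C@@H:5]2C[C@H:9]12`. To fix names, partner A is `CC(=O)[CH:1]=[N+:8]=[N-:4]`, which bears C1, N4 and N8, and partner B is `[CH:5]1=[CH:9]C1`, which bears C5 and C9. Reading the drawing, C1 carries the acetyl group and is joined to N8, and N8 is joined to the terminal N4. In the other molecule C9 and C5 share the double bond of a three-membered carbocycle. The new bonds are C1-C9 and N4-C5, and with them a five-membered ring appears in the product, joined to the small carbocycle along C9-C5.

Now the reasoning toward the numbers. The forecaster reasoned that the acetyl group would pull electron density away from C1 and would bring down the empty orbital of the dipole. It thought that this empty orbital would have its main weight on N4. The forecaster pictured the small ring as the giver of electrons through its filled pi orbital. From that it expected the nitrogen end to have closed in further than the carbon end at the saddle point. The forecaster argued that the ring carbons would find relief as soon as they start to bend out of plane, and that the reaction would release a lot of energy. It therefore expected both forming bonds to be still long at the saddle point, and it expected the climb from the complex of the two molecules to be an easy one.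

We turn to the calculation, geometry before energy. The reacting atoms C1, N8, N4, C5 and C9 make up a ring of five atoms at the saddle point, with the acetyl carbonyl group s-cis to the reacting C1-N8 double bond. At the carbon end, the optimised structure has a C1-C9 distance of 2.32 Å at the transition state. On this distance, the forecast of 2.38 Å for C1-C9 came out 0.06 Å too long, which counts as a hit. At the nitrogen end we find an N4-C5 distance of 2.27 Å. The forecast of 2.22 Å for N4-C5 came out 0.05 Å too short, which counts as a hit. For scale, the finished ring shows a C1-C9 distance of 1.51 Å at the product end of the path and an N4-C5 distance of 1.45 Å.

How far have the bonds come by then? One convention is needed: by bond order is meant the Wiberg bond order in the IAO basis, by charge the IAO charge, at B3LYP-D3(BJ)/def2-SVP. With that in hand, the bond order of C1-C9 at the transition state, 0.28, and that of N4-C5, 0.28, are about the same. Among the bonds already present, the saddle point carries a C9-C5 bond order of 1.60 at the transition state and an N8-N4 bond order of 2.32. Counted as progress, the two forming bonds have made 27% of their change in bond order on average. Regarding the place of the saddle point on the path, the blind forecast that the transition state would be early holds: this is an early transition state.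

What does it cost to get there? Let us write the convention in the corner of the board: what follows is electronic energy at ωB97M-V/def2-TZVP on geometries from B3LYP-D3(BJ)/def2-SVP in the gas phase wherever nothing else is named, with each barrier counted from the complex of the two partners. We can split the climb between the two molecules, and the electronic distortion energy of partner A at B3LYP-D3(BJ)/def2-SVP in the gas phase, 16.6 kcal/mol, is larger than that of partner B, 6.8 kcal/mol. Set against that cost stands an electronic interaction energy of -14.4 kcal/mol between the two distorted partners at the transition state at B3LYP-D3(BJ)/def2-SVP in the gas phase. At the far end of the path the calculation finds a reaction energy in electronic energy between the minima at the two ends of the path at ωB97M-V/def2-TZVP//B3LYP-D3(BJ)/def2-SVP in the gas phase that comes to -53.1 kcal/mol. Then the height itself, the question we have been walking toward: the saddle point stands at a barrier of 16.5 kcal/mol in electronic energy above the complex of the two partners at ωB97M-V/def2-TZVP//B3LYP-D3(BJ)/def2-SVP in the gas phase. Set beside that number, the blind forecast of 10.5 kcal/mol for the barrier in electronic energy above the complex of the two partners at ωB97M-V/def2-TZVP//B3LYP-D3(BJ)/def2-SVP in the gas phase came out 6.0 kcal/mol too low.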